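`COCC[C:5](C)([CH3:8])[O:9][C:4](SC)=[S:3]`

Which bonds have to be made and broken at H8, S3, C8, C5 and O9 in `COCC[C:5](C)([CH3:8])[O:9][C:4](SC)=[S:3]>>COCC[C:5](C)=[CH2:8].CS[C:4](=[O:9])[SH:3]`?

As drawn, from left to right, this step is a Chugaev elimination.

The bond H8-S3 is new on the product side; H8-C8 and C5-O9 are gone. H8 passes from C8 to S3, and O9 leaves C5.

What is the molecule on the reactant side? It is `COCC[C:5](C)([CH3:8])[O:9][C:4](=[S:3])SC`, a single molecule in which O9 links C5 to C4. C4 bears S3 as a doubly bonded sulfur and also a methylthio group. C5 bears O9, the methyl carbon C8, another methyl group and a two-carbon chain that ends in a methoxy group.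

What are the two molecules on the product side? One is the alkene `[CH2:8]=[C:5](C)CCOC`, in which C8-C5 rises to a double bond. C8 is a methylene end there, and C5 carries a methyl group and the methoxy chain. The other is `CS[C:4](=[O:9])[SH:3]`, in which O9-C4 rises to a double bond and C4-S3 drops to a single bond. S3 carries the former H8 there.

What do the reacting atoms form at the transition state? H8, S3, C4, O9, C5 and C8 form a ring of six atoms.

By reaction energy is meant the difference between the separate, relaxed molecules of the two sides; one set of geometries, optimised at B3LYP-D3(BJ)/def2-SVP, serves both levels; electronic energies in the gas phase are used throughout.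

At B3LYP-D3(BJ)/def2-SVP this step's reaction energy is 14.6 kcal/mol; at B3LYP-D3(BJ)/def2-TZVP it is 8.6 kcal/mol, a shift of -6.0 kcal/mol.

Within the class, over 224 counted steps, the shift has its median at -6.0 kcal/mol; -7.4 kcal/mol to -5.0 kcal/mol holds eight of ten; not among those counted, this step lies inside that span.

With a further step of this class in hand, take 6.0 kcal/mol off its reaction energy at B3LYP-D3(BJ)/def2-SVP to estimate the one at B3LYP-D3(BJ)/def2-TZVP; 1.4 kcal/mol is the margin, that span's farthest reach from its median; that margin is on the change of level alone.

Worked on this step, 14.6 kcal/mol less 6.0 kcal/mol makes 8.6 kcal/mol: the value at B3LYP-D3(BJ)/def2-TZVP, to the tenth; without the median shift the two values lie 6.0 kcal/mol apart.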